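Question: which bonds have to be made and which broken when the two molecules on the left of `c1ccc(O[c:11]2[n:9][n:8][cH:3][n:7][n:10]2)cc1.[CH:5]#[CH:6]>>c1ccc(O[C@:11]23[N:9]=[N:8][C@H:3]([N:7]=[N:10]2)[CH:6]=[CH:5]3)cc1` become the one molecule on the right, and what stands at the reacting atoms as drawn?

As drawn, from left to right, this step is a Diels-Alder reaction of an azine with an alkyne.

Two bonds have to be made, C11-C5 and C3-C6, and none has to be broken outright: no pair of atoms bonded on the left is parted on the right. The left side holds two molecules. One is a tetrazine, a six-membered ring of four nitrogens, N7, N8, N9 and N10, and two carbons, C3 and C11, which stand opposite each other in the ring. The other is ethyne, in which a triple bond joins C5 and C6 and each of these two carbons bears one hydrogen. C11 bears a phenoxy group, attached through its oxygen, and C3 bears a hydrogen. On the right side, C5-C6 drops to a double bond. C11-N9, C11-N10, N8-C3 and N7-C3 each drop to a single bond, while N9-N8 and N10-N7 each rise to a double bond. The product is one bicyclic molecule with C11 and C3 as its bridgeheads, linked by three bridges of two atoms each: N9 and N8, N10 and N7, C5 and C6. The drawing marks both bridgeheads as stereocentres.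

Throughout this class two molecules become one; a single level serves throughout, B3LYP-D3(BJ)/def2-SVP in the gas phase, for geometries and harmonic frequencies too; for both reaction energies the reactant side's energy is taken off the product side's: a difference between the separate, relaxed molecules of the two sides; for the free energies every species is an ideal gas at 1 atm and 298.15 K; the entropy term is minus the temperature times the change of entropy, product side less reactant side, a plus sign for entropy lost.

For this step the calculation gives a reaction energy of -39.6 kcal/mol in electronic energy and of -24.4 kcal/mol in free energy: its correction is +15.2 kcal/mol.

One molecule is left where two moved and turned freely, their lost motion now vibration: the entropy term alone comes to +13.1 kcal/mol; what is left of the correction, +2.1 kcal/mol, is zero-point energy and thermal enthalpy.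

For the 30,148 computed steps of whatever class in which two molecules become one, the largest with 28 non-hydrogen atoms, the median correction is +18.1 kcal/mol, four in five from +16.0 kcal/mol to +19.8 kcal/mol; for a step whose class is not counted, that gives the rule by the count of molecules: electronic reaction energy plus 18.1 kcal/mol, margin 2.1 kcal/mol. The margin is too narrow for some kinds of joining, though, whose correction is only about 15 kcal/mol.

For the 182 steps counted in this class alone the correction has a median of +17.7 kcal/mol and spans +15.7 kcal/mol to +19.3 kcal/mol in four cases of five; this step lies under that range.

With the class known, add 17.7 kcal/mol to a further step's electronic reaction energy to get the one in free energy, with a margin of 2.0 kcal/mol, the greatest distance from the median inside that range; at least four in five of the counted steps lie within it; the two margins come from how far the corrections scatter; the error of the level itself is in neither.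

This step by the count of molecules: -21.5 kcal/mol, against -24.4 kcal/mol from the calculation, a gap of 2.9 kcal/mol, outside the count's margin of 2.1 kcal/mol.

The class's rule, worked likewise: -39.6 kcal/mol plus 17.7 kcal/mol gives -21.9 kcal/mol, and that lies 2.5 kcal/mol from the computed -24.4 kcal/mol, outside the class's margin of 2.0 kcal/mol; of the two the class's rule lands nearer.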